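`C/[N+:7]([CH2-:3])=[CH:8]/[C:6](C)=O.C/[CH:2]=[CH:1]/CC#N`

C8-C2 and C3-C1 are the two bonds to make, and none has to break, in `C/[N+:7]([CH2-:3])=[CH:8]/[C:6](C)=O.C/[CH:2]=[CH:1]/CC#N>>C[N:7]1[CH2:3][C@H:1](CC#N)[C@@H:2](C)[C@@H:8]1[C:6](C)=O`. As drawn, from left to right, this step is a 1,3-dipolar cycloaddition of an azomethine ylide to an alkene. Partner A is `[CH2-:3]/[N+:7](C)=[CH:8]\[C:6](C)=O`, which bears C3, C6, N7 and C8, and partner B is `C/[CH:2]=[CH:1]/CC#N`, which bears C1 and C2.

Now read the drawing atom by atom. C3 is a methylene end on N7, and N7 carries a methyl group. C8 carries one hydrogen and the carbonyl carbon C6, which holds a methyl group and the oxygen. On the other side, C2 bears a methyl group and C1 bears a cyanomethyl group. C2-C1 drops to a single bond, and so does N7-C8. The product ring has five atoms: N7, C3, C1, C2 and C8. That drawing leaves several things open for a chemist planning this step. How far apart are the carbons that must join when the saddle point is reached? How far has each new bond come there? Does charge pass from one partner to the other? How high is the climb, and where does the step land?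

The calculated saddle point has the endo shape, with the C6 carbonyl group s-cis to the N7-C8 double bond, and a single imaginary frequency of 348i cm-1. The carbons that are to join sit with C8-C2 at 2.50 Å and C3-C1 at 2.22 Å at the transition state. By bond order is meant the Wiberg bond order in the IAO basis, by charge the IAO charge. C8-C2 stands at 24% of its change in bond order at the transition state, and C3-C1 stands at 37% of its change in bond order. This is an early transition state. Along the path the bonds change in one stage, with a synchronicity of 0.78 at the transition state. Among the bonds already drawn, the same structure has a C2-C1 bond order of 1.54 at the transition state, a C8-C6 bond order of 1.17 and a C3-N7 bond order of 1.34.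

Which way does charge go between the two molecules? Partner A has given up 0.06 e of charge at the transition state, and partner B has taken up 0.06 e of charge at the transition state.

Now the height of the climb. Energies are given in free energy (harmonic, 1 atm) at B3LYP-D3(BJ)/def2-SVP in the gas phase and a barrier is counted from the complex of the two partners, unless something else is named. In the calculation, on the geometries optimised at B3LYP-D3(BJ)/def2-SVP, the saddle point's and those of the minima on both sides, the barrier in free energy (harmonic, 1 atm) above the complex of the two partners in the gas phase comes to 12.9 kcal/mol at B3LYP-D3(BJ)/def2-SVP, 12.3 kcal/mol at B3LYP-D3(BJ)/6-31G(d), 12.7 kcal/mol at PBE0-D3(BJ)/def2-TZVP and 14.7 kcal/mol at ωB97X-D/def2-SVP. And where does the step land? The path ends with a reaction energy that comes to -33.3 kcal/mol in free energy (harmonic, 1 atm) between the minima at the two ends of the path at B3LYP-D3(BJ)/def2-SVP in the gas phase. This step's reaction energy is better taken from ωB97M-V/def2-TZVP, which on the same geometries gives -41.3 kcal/mol in free energy.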